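Take the drawing with me and look at what sits on and next to the reacting atoms: `CC[N+:7](=[CH2:6])[C-:3](C#N)[C:5](CC(C)C)=[O:2]>>CC[N:7]1[CH2:6][O:2][C:5](CC(C)C)=[C:3]1C#N`. As drawn, from left to right, this step is a ring closure of an acyl azomethine ylide to a 4-oxazoline. What do you find on the left side? C6 is a methylene end, double-bonded to N7. N7 carries an ethyl group and the positive formal charge, and its third bond joins it to C3. And C3? It carries the negative formal charge, a cyano group and the carbonyl carbon C5. C5 is double-bonded to O2, and its remaining substituent is an isobutyl group. You are looking at an open chain of five atoms, with O2 and C6 at its two ends and unbonded to each other. What is the molecule on the right side? It is a neutral molecule with one ring of five atoms: N7, C6, O2, C5 and C3. Which bond is new? C6-O2 closes that ring, and it is the one new bond between atoms. What is gone, then? Two double bonds: N7-C6 drops to a single bond, and C5-O2 drops to a single bond. C3-C5 rises to a double bond, and both formal charges are gone. All energies are electronic energies in the gas phase; the geometries come from B3LYP-D3(BJ)/def2-SVP and stay the same at both levels; reaction energies are differences between the reactant and the product, each at its lowest located minimum. At M06-2X/def2-TZVP this step's reaction energy is -7.9 kcal/mol; at ωB97M-V/def2-TZVP it is -9.1 kcal/mol, a shift of -1.2 kcal/mol. For this class (55 counted steps), the same change of level shifts the reaction energy by -1.2 kcal/mol in the median, by -1.5 kcal/mol to -0.7 kcal/mol in eight of ten; among those counted, this step lies inside that span. On a further step of the class, its reaction energy at M06-2X/def2-TZVP less 1.2 kcal/mol stands for the one at ωB97M-V/def2-TZVP, with a margin of 0.5 kcal/mol (how far that span reaches from its median); the margin is on the shift between the two levels alone, not on how accurate either level is. Worked on this step, -7.9 kcal/mol less 1.2 kcal/mol makes -9.1 kcal/mol: the value at ωB97M-V/def2-TZVP, to the tenth; taken over unchanged, the value at M06-2X/def2-TZVP would lie 1.2 kcal/mol from the one at ωB97M-V/def2-TZVP.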